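`C/[CH:2]=[CH:5]/[CH:1]=[CH2:4].C[C:9]#[C:8]C#N>>C[C@@H:2]1[CH:5]=[CH:1][CH2:4][C:8](C#N)=[C:9]1C`

`c1ccc(S/[CH:2]=[CH:5]/[CH:1]=[CH2:4])cc1.C[C:9]#[C:8]C#N>>C[C:9]1=[C:8](C#N)[CH2:4][CH:1]=[CH:5][C@H:2]1Sc1ccccc1`

The two reactions drawn here belong to one class: read from left to right, each is a Diels-Alder reaction with an alkyne as the dienophile.

The one change between the two structures is the group on C2: the methyl member has a methyl group there, the phenylthio member a phenylthio group, joined to C2 through its sulfur atom. That group stands directly on a reacting atom: C2 gains a bond in the reaction. Everything else is common to the pair. The diene of each member is an open chain of four carbons in the sequence C2, C5, C1, C4, with double bonds between C2 and C5 and between C1 and C4; C4 is its unsubstituted methylene end. The partner is the same alkyne in both: C9 carries a methyl group, C8 a cyano group, and C8-C9 is the triple bond. Two bonds form, C4-C8 and C2-C9, and no two bonded atoms are parted. C5-C2 drops to a single bond, C4-C1 drops to a single bond, C1-C5 rises to a double bond, and C8-C9 drops to a double bond. The product of each member is a six-membered ring of C2, C5, C1, C4, C8 and C9 with two double bonds, C1-C5 and C8-C9. C4 is a ring methylene, C8 holds the cyano group and C9 the methyl group. C2 is a saturated ring carbon bearing one hydrogen and the group that varies, a stereocentre drawn in one configuration.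

For either member a barrier is the height above the separated molecules; no lower barrier is named where the two lie within 1.0 kcal/mol; no structure is optimised anew for the other kind of energy: geometries and harmonic frequencies are those of B3LYP-D3(BJ)/def2-SVP; the level and the medium stay the same throughout: B3LYP-D3(BJ)/def2-SVP, in the gas phase; the free energies are for 298.15 K, each molecule taken as an ideal gas at 1 atm; the free energy, unlike the electronic energy, counts that two separate molecules give up free motion to reach one saddle point.

In electronic energy the calculation gives 18.7 kcal/mol for the methyl member and 17.3 kcal/mol for the phenylthio member; the gap is 1.4 kcal/mol, and the lower barrier is the phenylthio member's.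

In free energy the barrier is 32.2 kcal/mol for the methyl member and 31.0 kcal/mol for the phenylthio member; the gap is 1.2 kcal/mol, and the lower barrier is the phenylthio member's.

The methyl member's barrier moves by +13.5 kcal/mol from electronic energy to free energy, the phenylthio member's by +13.7 kcal/mol; the gap, the phenylthio member's barrier less the methyl member's, goes from -1.4 kcal/mol to -1.2 kcal/mol: a move of 0.2 kcal/mol.

Over 215 counted pairs, made of 239 reactions of this class, the median size of a barrier's move is 12.5 kcal/mol, that of a gap's move 0.4 kcal/mol; 0.7 kcal/mol or less is the move of eight gaps in ten; of the 138 pairs whose gap is called in electronic energy, the order in free energy is the same in 126, the reverse in none and too close to call in 12; this pair is one of those counted.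

Where a further pair of the class comes in, take the gap in electronic energy as the estimate of the gap in free energy, usually to within 0.7 kcal/mol; against a gap's 0.4 kcal/mol, a barrier's own median move is 12.5 kcal/mol: twice as much or more; none of these numbers says how accurate the harmonic treatment is.

This pair's own move of the gap, 0.2 kcal/mol, lies within the 0.7 kcal/mol that covers eight cases of ten; the pair's order holds: the phenylthio member has the lower barrier in electronic energy and in free energy.

How often such an estimate holds was counted on some computed cases of the class; for further cases it may hold less often.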